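`C[C:6]1(C)[S:8][CH:3]=[CH:9][CH:4]=[C:7]1c1ccc([N+](=O)[O-])cc1`

S8-C6 is the one bond that has to be broken in the reaction as drawn, and no new bond has to be made between atoms that are unbonded in the reactant: `C[C:6]1(C)[S:8][CH:3]=[CH:9][CH:4]=[C:7]1c1ccc([N+](=O)[O-])cc1>>C[C:6](C)=[C:7](c1ccc([N+](=O)[O-])cc1)/[CH:4]=[CH:9]\[CH:3]=[S:8]`. As drawn, from left to right, this step is a six-electron ring opening of a 2H-thiopyran, in which the bond from sulfur to the saturated ring carbon breaks, to an open-chain thiocarbonyl compound with a cis middle double bond.

The reactant is a six-membered ring of one sulfur atom and five carbon atoms. Within that ring, S8 is bonded to C3 and to C6 by single bonds. C6 carries two methyl groups and is bonded to C7 as well. C7 carries an aryl ring, whose nitro group stands para to the point of attachment, and is joined to C4 by a double bond. A single bond links C4 to C9, and a double bond links C9 to C3. Each of C3, C9 and C4 carries one hydrogen atom.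

The product is an open chain with S8 at one end and the dimethyl-substituted C6 near the other. In it, C3 is the carbon of the thiocarbonyl group, with S8, C9 and one hydrogen atom as its neighbours. C7 has C6, C4 and the aryl ring as its neighbours.

Between the two sides, S8-C3 rises to a double bond, as do C6-C7 and C4-C9. C7-C4 drops to a single bond, and C9-C3 drops to a single bond.

Both levels are run on one set of geometries, from B3LYP-D3(BJ)/def2-SVP; reaction energies are differences between the reactant and the product, each at its lowest located minimum; the energies are electronic, in the gas phase. The reaction energy of this step is 17.7 kcal/mol at M06-2X/def2-TZVP, 19.2 kcal/mol at ωB97M-V/def2-TZVP; the shift is +1.5 kcal/mol. Within the class, over 290 counted steps, the shift has a median of +1.4 kcal/mol, eight of ten from +0.8 kcal/mol to +1.7 kcal/mol; among those counted, this step lies inside that span. Given a further step of the class, add 1.4 kcal/mol to its reaction energy at M06-2X/def2-TZVP to estimate the one at ωB97M-V/def2-TZVP, give or take 0.6 kcal/mol, as far as that span reaches from the median; the margin tells how well the one level can stand in for the other in this class, not how accurate either is. Worked on this step, 17.7 kcal/mol plus 1.4 kcal/mol makes 19.1 kcal/mol; the value computed at ωB97M-V/def2-TZVP is 19.2 kcal/mol; the two values lie 0.1 kcal/mol apart, inside the margin.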